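The ring of atoms in which the bonds change can be read off the step as drawn, `FC(F)(F)/[CH:2]=[CH:8]/[CH:5]=[CH2:6].CC(=O)OC[CH:3]=[O:4]>>CC(=O)OC[C@@H:3]1[C@@H:2](C(F)(F)F)[CH:8]=[CH:5][CH2:6][O:4]1`. As drawn, from left to right, this step is a hetero-Diels-Alder reaction of a diene with a heterodienophile. Four of the atoms come from the diene, C2, C8, C5 and C6, and two come from the aldehyde, C3 and O4. At the saddle point these reacting atoms form a ring of six atoms, and its shape is exo, with the acetoxymethyl group as the reference group. C2 carries the trifluoromethyl group, and C3 carries the acetoxymethyl group. Two bonds form: C2-C3 is a new bond between two carbons, and C6-O4 is a new bond between carbon and oxygen. In the same step C2-C8 drops to a single bond, C5-C6 drops to a single bond, and C3-O4 drops to a single bond, while C8-C5 rises to a double bond. The product is a six-membered ring that holds O4 as its one oxygen.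

The saddle point and the minima on both sides were optimised at B3LYP-D3(BJ)/def2-SVP, and every other level named below is a single point on those geometries. How high is the barrier of this step? How far does that number differ from level to level? Unless the sentence names something else, read every energy as electronic energy at B3LYP-D3(BJ)/def2-SVP in the gas phase and every barrier as measured from the separated molecules.

The shifts come first, one level at a time. Within the same basis set, from B3LYP-D3(BJ)/def2-SVP to B3LYP/def2-SVP//B3LYP-D3(BJ)/def2-SVP the barrier, counted from the separated molecules, rises by 9.9 kcal/mol; both barriers are in electronic energy in the gas phase. For a change of basis set alone, from B3LYP-D3(BJ)/def2-SVP to B3LYP-D3(BJ)/6-31G(d)//B3LYP-D3(BJ)/def2-SVP the barrier, counted from the separated molecules, moves by 0.5 kcal/mol: the two values count as about the same; both barriers are in electronic energy in the gas phase. For a second functional on the original basis set, from B3LYP-D3(BJ)/def2-SVP to PBE0-D3(BJ)/def2-SVP//B3LYP-D3(BJ)/def2-SVP the barrier, counted from the separated molecules, falls by 1.4 kcal/mol; both barriers are in electronic energy in the gas phase. For a third functional on that basis set, from B3LYP-D3(BJ)/def2-SVP to ωB97X-D/def2-SVP//B3LYP-D3(BJ)/def2-SVP the barrier, counted from the separated molecules, rises by 3.8 kcal/mol; both barriers are in electronic energy in the gas phase. For this third functional on a further basis set, from B3LYP-D3(BJ)/def2-SVP to ωB97X-D/def2-TZVP//B3LYP-D3(BJ)/def2-SVP the barrier, counted from the separated molecules, rises by 10.2 kcal/mol; both barriers are in electronic energy in the gas phase.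

The barriers themselves stand in the same order of levels: the barrier in electronic energy above the separated molecules in the gas phase, always with the saddle point and the minima on both sides as optimised at B3LYP-D3(BJ)/def2-SVP, comes to 16.8 kcal/mol at B3LYP-D3(BJ)/def2-SVP, 26.7 kcal/mol at B3LYP/def2-SVP, 16.3 kcal/mol at B3LYP-D3(BJ)/6-31G(d), 15.4 kcal/mol at PBE0-D3(BJ)/def2-SVP, 20.6 kcal/mol at ωB97X-D/def2-SVP and 27.0 kcal/mol at ωB97X-D/def2-TZVP.

What separates the two sides of the step, the open chains on the left and the ring `CC(=O)OC[C@H]1OCC=C[C@@H]1C(F)(F)F` on the right? The calculation places the step at a reaction energy of -29.3 kcal/mol in electronic energy between the separate, relaxed molecules of the two sides at B3LYP-D3(BJ)/def2-SVP in the gas phase. In the same order of levels, next comes a reaction energy of -20.8 kcal/mol in electronic energy between the separate, relaxed molecules of the two sides at B3LYP/def2-SVP//B3LYP-D3(BJ)/def2-SVP in the gas phase. The basis-set change brings a reaction energy of -28.6 kcal/mol in electronic energy between the separate, relaxed molecules of the two sides at B3LYP-D3(BJ)/6-31G(d)//B3LYP-D3(BJ)/def2-SVP in the gas phase. The second functional brings a reaction energy of -37.6 kcal/mol in electronic energy between the separate, relaxed molecules of the two sides at PBE0-D3(BJ)/def2-SVP//B3LYP-D3(BJ)/def2-SVP in the gas phase. The third functional brings a reaction energy of -35.0 kcal/mol in electronic energy between the separate, relaxed molecules of the two sides at ωB97X-D/def2-SVP//B3LYP-D3(BJ)/def2-SVP in the gas phase on one basis set and a reaction energy of -26.8 kcal/mol in electronic energy between the separate, relaxed molecules of the two sides at ωB97X-D/def2-TZVP//B3LYP-D3(BJ)/def2-SVP in the gas phase on the other.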